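`[CH:8]#[N+:5][NH-:3].Fc1c(F)c(F)c([C:4]#[CH:9])c(F)c1F>>Fc1c(F)c(F)c(-[c:4]2[nH:3][n:5][cH:8][cH:9]2)c(F)c1F`

`[CH:8]#[N+:5][NH-:3].N#Cc1cccc([C:4]#[CH:9])c1>>N#Cc1cccc(-[c:4]2[nH:3][n:5][cH:8][cH:9]2)c1`

One class holds both reactions shown: taken from left to right as drawn, either one is a 1,3-dipolar cycloaddition of a nitrile imine to an alkyne.

Both reactions start from the same small partner, the nitrile imine `[CH:8]#[N+:5][NH-:3]`, in which N3 carries a hydrogen and a formal minus charge, N5 a formal plus charge and C8 a hydrogen. Its partner in both is a terminal alkyne: C4 is triple-bonded to C9, C9 carries a hydrogen and C4 carries an aryl group. On the right-hand side of each reaction stands one molecule, with a ring of five atoms: C4, N3, N5, C8 and C9, in that order around the ring. Two bonds are new there. C8-C9 forms between the carbon end of the nitrile imine and the hydrogen-bearing alkyne carbon, and N3-C4 forms between the nitrogen end and the aryl-bearing alkyne carbon. Gone are the two triple bonds, between C8 and N5 and between C4 and C9, with both pairs now neighbours in the ring, and the formal charges on N3 and N5.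

The one group changed is the aryl group on C4. In the pentafluorophenyl member it is a benzene ring with fluorine on all five open positions. In the 3-cyanophenyl member it is a benzene ring with one cyano group, and one ring carbon stands between the carbon attached to C4 and the carbon bearing the cyano group. On the left-hand side the aryl group sits directly on the alkyne carbon C4, on the right-hand side directly on the ring carbon C4, next to N3. The fluorines and the cyano group stand further off, on that aryl ring.

Lower means further towards the negative; at 1.0 kcal/mol or less apart, two reaction energies are too close to call; both reaction energies are defined alike: the difference between the separate, relaxed molecules of the two sides, with the left-hand side subtracted; at neither level is a structure relaxed again: reactants and products stand as optimised at B3LYP-D3(BJ)/def2-SVP; the four reaction energies are electronic energies, computed for the gas phase.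

The reaction energies at M06-2X/def2-TZVP are -109.7 kcal/mol (the pentafluorophenyl member) and -108.3 kcal/mol (the 3-cyanophenyl member); the two differ by 1.4 kcal/mol, with the pentafluorophenyl member the lower.

For the reaction energy at ωB97M-V/def2-TZVP the calculation returns -112.6 kcal/mol for the pentafluorophenyl member and -111.4 kcal/mol for the 3-cyanophenyl member, so that the pentafluorophenyl member lies 1.2 kcal/mol lower.

The difference, the 3-cyanophenyl member's reaction energy less the pentafluorophenyl member's, is itself a reaction energy: that of a formal exchange, the 3-cyanophenyl member's reaction run forwards and the pentafluorophenyl member's run backwards.

Putting ωB97M-V/def2-TZVP in place of M06-2X/def2-TZVP shifts the pentafluorophenyl member's reaction energy by -2.9 kcal/mol and the 3-cyanophenyl member's by -3.1 kcal/mol: the difference goes from +1.4 kcal/mol to +1.2 kcal/mol, a change of 0.2 kcal/mol.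

Within the class (190 counted pairs from 199 reactions), the median sizes are 4.2 kcal/mol for the shift of a reaction energy and 0.3 kcal/mol for the change of a difference; in eight pairs out of ten the change stays at 0.6 kcal/mol or less; for the 137 pairs that can be ranked at M06-2X/def2-TZVP, the ranking at ωB97M-V/def2-TZVP is the same in 130, reversed in none and too close to call in 7; this pair is one of the pairs counted for the class.

If a pair is a new one of this class, carry the difference at M06-2X/def2-TZVP over unchanged; eight times out of ten the difference at ωB97M-V/def2-TZVP lies within 0.6 kcal/mol of that; the lower member stays the lower in 130 of 137 pairs that can be ranked; single reaction energies are shifted at least twice as much, 4.2 kcal/mol against 0.3 kcal/mol in the median; what is measured is the change of level, not the error of either level.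

Carried over unchanged, this pair's difference would be off by 0.2 kcal/mol, within the 0.6 kcal/mol allowed; the ranking is the same both times: the pentafluorophenyl member lies lower at M06-2X/def2-TZVP and at ωB97M-V/def2-TZVP.

How often such an estimate holds was counted on some computed cases of the class; for further cases it may hold less often.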